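A forecaster who is handed only drawn structures, the bonds that change and the question asked can read connectivity and substituents; no energy, no distance and no bond order of the saddle point is available to it. What can be read is this. Partner A is `[CH2:5]=[CH:2]/[CH:4]=[CH:8]/SC`, which bears C2, C4, C5 and C8, and partner B is `C/[CH:7]=[CH:6]/C#N`, which bears C6 and C7. In the first molecule a methylthio group stands on C8, at one end of a chain of four carbon atoms that runs through C4 and C2 to the methylene end C5. In the second molecule C6 bears the cyano group and C7 bears a methyl group. The product is a six-membered carbocycle. C5-C6 forms and C8-C7 forms, C5-C2, C4-C8 and C6-C7 each drop to a single bond, and C2-C4 rises to a double bond. The whole change is written as `CS/[CH:8]=[CH:4]/[CH:2]=[CH2:5].C/[CH:7]=[CH:6]/C#N>>CS[C@H:8]1[CH:4]=[CH:2][CH2:5][C@H:6](C#N)[C@H:7]1C`, and the path considered is the exo one, whose reacting atoms form a ring of six atoms at the transition state.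

From this the forecaster reasoned as follows. It thought that the sulfur substituent on C8 should make the remote terminus C5 the most nucleophilic site of its chain. It reasoned that the cyano group should make C7 the most electrophilic carbon of the other double bond. The forecaster judged the pairing asked about, C5 with C6 and C8 with C7, to be the less natural electronic match. It also expected the methyl group on C7 to hamper the approach at C8-C7. Both effects, the forecaster argued, should push the barrier above that of a plain cycloaddition of this kind, and it expected the cost of bringing two molecules together to come on top. With a weak electronic match, the forecaster expected the two forming bonds to be only moderately unequal. C5-C6 should be the shorter of the two, in the forecaster's view, and C8-C7 should be the longer. Weighing the barrier it anticipated against a strongly exothermic bond count, the forecaster concluded that the transition state should lie roughly midway.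

The geometry comes first in the computed results. The optimised saddle point has a C5-C6 distance of 2.27 Å at the transition state; on this distance, the forecast of 2.22 Å for C5-C6 was 0.05 Å too short, which counts as a hit. The second contact of the ring appears with a C8-C7 distance of 2.19 Å. The forecast of 2.32 Å for C8-C7 was 0.13 Å too long, which counts as a hit. The guess that C5-C6 would be the shorter of the two forming bonds, however, does not hold: C8-C7 is the shorter. For scale, the finished ring shows a C5-C6 distance of 1.55 Å at the product end of the path and a C8-C7 distance of 1.56 Å.

Before any energy is quoted the convention has to be fixed: the level is ωB97M-V/def2-TZVP//B3LYP-D3(BJ)/def2-SVP in the gas phase and the energies are given in free energy (harmonic, 1 M), unless something else is named; a barrier is counted from the separated molecules. A decomposition of the electronic barrier into the contributions of the two molecules is available, and in it the 20.7 kcal/mol of electronic energy to distort partner A, the 12.7 kcal/mol of electronic energy to distort partner B and the electronic interaction energy of -19.6 kcal/mol between them add up to the barrier of 13.8 kcal/mol in electronic energy above the separated molecules at B3LYP-D3(BJ)/def2-SVP in the gas phase. Next comes the free energy, for which the calculation gives a barrier of 34.0 kcal/mol in free energy (harmonic, 1 M) above the separated molecules at ωB97M-V/def2-TZVP//B3LYP-D3(BJ)/def2-SVP in the gas phase. As to that figure, the blind forecast of 29.5 kcal/mol for the barrier in free energy (harmonic, 1 M) above the separated molecules at ωB97M-V/def2-TZVP//B3LYP-D3(BJ)/def2-SVP in the gas phase was 4.5 kcal/mol too low. The ring closure as a whole ends with a reaction energy in free energy (harmonic, 1 M) between the separate, relaxed molecules of the two sides at ωB97M-V/def2-TZVP//B3LYP-D3(BJ)/def2-SVP in the gas phase that comes to -24.2 kcal/mol.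

What remains is the place of the saddle point along the change in bonding. In what comes next, bond orders are Wiberg bond orders in the IAO basis and charges are IAO charges, at B3LYP-D3(BJ)/def2-SVP. The new bonds appear as C5-C6 with a bond order of 0.35 at the transition state and C8-C7 with a bond order of 0.38. Among the bonds of the original frameworks, the analysis has C5-C2 with a bond order of 1.49, C4-C8 with a bond order of 1.40 and C6-C7 with a bond order of 1.40, and beside them C2-C4 with a bond order of 1.41. Expressed as progress, on average the two forming bonds stand at 38% of their change in bond order. Regarding the position of the saddle point, the blind forecast that the transition state would be central does not hold: the transition state is early.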